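`c1ccc([CH:4]=[N+:5]=[N-:2])cc1.C/[CH:9]=[CH:8]/C=O`

Two bonds have to be made, C4-C9 and N2-C8. The partners are `c1ccc([CH:4]=[N+:5]=[N-:2])cc1`, in which C4 carries the phenyl ring and N5 links C4 to the terminal N2, and `C/[CH:9]=[CH:8]/C=O`, in which C9 carries the methyl group and C8 the aldehyde group. The product is `C[C@H:9]1[C@H:4](c2ccccc2)[N:5]=[N:2][C@@H:8]1C=O`.

What else must give way? In the drawings C4-N5 drops to a single bond, and C9-C8 drops to a single bond as well. N5 and N2 remain joined by a double bond in the product as drawn. The atoms C4, N5, N2, C8 and C9 end up as the members of one ring.

What does the arrangement at the saddle point look like? The reacting atoms form a ring of five atoms there, and the aldehyde's carbonyl group is s-cis to the reacting C9-C8 double bond.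

Three questions are open. Where on the path does the transition state lie? How high is it? Do the two new bonds change side by side, or one and then the other?

Two conventions are needed to follow the path. On the bonds, by bond order is meant the Wiberg bond order in the IAO basis. On the energies, what follows is electronic energy at B3LYP-D3(BJ)/def2-SVP in the gas phase wherever nothing else is named, with each barrier counted from the complex of the two partners.

Where does the top of the profile stand? In the calculation, the transition state lies at 39% of the stretch of the path in which the bonds change. What is there to see in the ring at that place? The two contacts between the partners are the things to look at: 39% into the stretch of the path in which the bonds change, the electronic energy at B3LYP-D3(BJ)/def2-SVP in the gas phase stands at 13.5 kcal/mol above the complex of the two partners; C4-C9 is 2.09 Å long (bond order 0.44), N2-C8 is 2.42 Å long (0.22).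

How high is the climb? The path's own level gives a barrier of 13.5 kcal/mol in electronic energy above the complex of the two partners at B3LYP-D3(BJ)/def2-SVP in the gas phase. A single-point energy on the same geometry yields a barrier of 15.1 kcal/mol in electronic energy above the complex of the two partners at ωB97M-V/def2-TZVP//B3LYP-D3(BJ)/def2-SVP in the gas phase.

What do the two contacts look like a little beyond the top? Look again at the carbon-carbon contact and at the nitrogen-carbon contact, each with its length and its bond order: 52% into the stretch of the path in which the bonds change, the electronic energy at B3LYP-D3(BJ)/def2-SVP in the gas phase stands at 10.7 kcal/mol above the complex of the two partners; C4-C9 is 1.90 Å long (bond order 0.66), N2-C8 is 2.31 Å long (0.36).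

Which of the two bonds changes ahead of the other? As for the sequence, along the path C4-C9 changes before N2-C8. How is that placed on the path? For the carbon-carbon bond, C4-C9 reaches half of its change at 42% of the stretch of the path in which the bonds change. For the nitrogen-carbon bond, N2-C8 reaches half of its change at 64% of that stretch.

Is there any halt between the two closures? By the computed profile, the path runs in one stage.

What remains is the product end, where the ring of the drawn product is to be compared with the computed lengths and bond orders of its two new bonds, and where the energy of the closed ring can be read: 100% into the stretch of the path in which the bonds change, the electronic energy at B3LYP-D3(BJ)/def2-SVP in the gas phase stands at 12.7 kcal/mol below the complex of the two partners; C4-C9 is 1.57 Å long (bond order 0.94), N2-C8 is 1.61 Å long (0.88).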